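I start with what the forecaster could see. It had the two drawn molecules, the list of bonds that change, the level and the medium. It had no energy, no length, no bond order from any calculation. I want to walk the same road and then check each stop.

The structures come first. The whole reaction is `FC(F)(F)c1ccc([N:3]=[N+:8]=[N-:4])cc1.C1CC1[CH:7]=[CH2:2]>>FC(F)(F)c1ccc([N:3]2[N:8]=[N:4][CH2:2][C@@H:7]2C2CC2)cc1`. To fix the names, partner A is `[N-:4]=[N+:8]=[N:3]c1ccc(C(F)(F)F)cc1`, which bears N3, N4 and N8, and partner B is `[CH2:2]=[CH:7]C1CC1`, which bears C2 and C7. In partner A the three nitrogens stand in a row, with N3 on the ring that carries the trifluoromethyl group and N4 at the open end. In partner B the atom C7 carries the cyclopropyl ring and C2 is the methylene end. N3-C7 forms and N4-C2 forms. So a ring of five atoms closes, with N8 in the middle of the nitrogen side.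

Now the forecaster's reasoning. The forecaster reasoned that the trifluoromethyl group pulls the orbitals of the azide down. It expected the filled orbital of the alkene and the empty orbital of the azide to be the pair that counts. The forecaster thought that N4 carries the large coefficient in that pairing, and that it would bond to the open methylene end with the shorter contact. It expected the cyclopropyl group next to the nitrogen that bears the ring to stretch the other contact. On the barrier, the forecaster argued that a plain alkene reacts slowly with an azide. It judged that the azide should get only some help from its substituent. On the position, the forecaster reasoned that both contacts would still be long while energy is released. It concluded that the shorter contact would be advanced enough to call the transition state central.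

I commit to geometry before energy. The optimised saddle point has N3-C7 at 2.24 Å at the transition state. For this contact, the forecast of 2.30 Å for N3-C7 came out 0.06 Å too long, which counts as a hit. Next I look at the methylene end, where the same structure shows N4-C2 at 2.08 Å. The forecast of 2.10 Å for N4-C2 came out 0.02 Å too long, which counts as a hit. The two contacts side by side: N4-C2 at the transition state, 2.08 Å, is shorter than N3-C7, 2.24 Å. The saddle point carries a single imaginary frequency of 355i cm-1. Within that motion, of the stretching of the two forming bonds in the imaginary mode, N4-C2 makes up 66%.

Which orbital pair lies closer? In the calculation, the gap from the HOMO of partner B to the LUMO of partner A at B3LYP-D3(BJ)/def2-SVP, 5.1 eV, is smaller than the gap from the HOMO of partner A to the LUMO of partner B at B3LYP-D3(BJ)/def2-SVP, 7.1 eV. The flow of charge is the next thing I ask about, and I need a convention: by bond order is meant the Wiberg bond order in the IAO basis, by charge the IAO charge, at B3LYP-D3(BJ)/def2-SVP. With that fixed, partner A has taken up 0.13 e of charge at the transition state.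

Now energy. I set the convention once: unless something else is named, an energy here is an electronic energy at ωB97M-V/def2-TZVP on geometries from B3LYP-D3(BJ)/def2-SVP in the gas phase, and a barrier is counted from the complex of the two partners. What does it cost to bend each partner into shape? Here the 22.5 kcal/mol of electronic energy to distort partner A, the 6.1 kcal/mol of electronic energy to distort partner B and the electronic interaction energy of -18.1 kcal/mol between them add up to the barrier of 10.5 kcal/mol in electronic energy above the separated molecules at B3LYP-D3(BJ)/def2-SVP in the gas phase. Then I ask how the functionals spread. The computed values include a 24.6 kcal/mol barrier in electronic energy above the complex of the two partners at M06-2X/def2-TZVP//B3LYP-D3(BJ)/def2-SVP in the gas phase. The reaction itself ends with a -26.0 kcal/mol reaction energy in electronic energy between the minima at the two ends of the path at ωB97M-V/def2-TZVP//B3LYP-D3(BJ)/def2-SVP in the gas phase. The climb that matters for the check comes out as a 22.8 kcal/mol barrier in electronic energy above the complex of the two partners at ωB97M-V/def2-TZVP//B3LYP-D3(BJ)/def2-SVP in the gas phase. On that height, the blind forecast of 20.0 kcal/mol for the barrier in electronic energy above the complex of the two partners at ωB97M-V/def2-TZVP//B3LYP-D3(BJ)/def2-SVP in the gas phase came out 2.8 kcal/mol too low.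

One question is left: where on the road does the saddle point stand? I go bond by bond. At the carbon that bears the cyclopropyl ring, N3-C7 has made 29% of its change in bond order at the transition state. At the methylene carbon, N4-C2 has made 40% of its change in bond order. The alkene bond itself keeps a bond order of 1.52 for C7-C2. Over both new bonds, on average the two forming bonds stand at 35% of their change in bond order. As to the course of the path, along the path the bonds change in one stage. Regarding the position, the blind forecast that the transition state would be central does not hold: the transition state is early.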